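I begin with what is drawn: `c12ccccc1[nH]c(c(/[CH:4]=[CH:9]/C(=O)/C=C(/C=C/c1c(=O)[nH]c3c(cccc3)c1)O)c2)=O.[CH:7]1=[CH:2]C[CH:8]=[CH:1]1>>c1ccc2c(cc(c([nH]2)=O)/C=C/C(=C/C([C@@H:9]2[C@H:2]3C[C@H:8]([CH:1]=[CH:7]3)[C@H:4]2c2c([nH]c3ccccc3c2)=O)=O)O)c1`. I read the left side. The substrate is a long chain. C9 is bonded to a ketone carbon, and C4 bears a fused ring system with a ring nitrogen. Beyond the ketone carbon the chain runs on through an enol carbon and a second alkene to a second copy of that ring system. In the cyclopentadiene, C8 and C2 are both bonded to the methylene carbon. C8-C1 and C7-C2 are drawn double, and C1-C7 is drawn single. Now the right side. In the product, C4-C8 is a new bond and C9-C2 is a new bond. C9-C4, C8-C1 and C7-C2 drop to single bonds. C1-C7 becomes double.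

The reaction is a Diels-Alder reaction.

Before any number, I take up a forecast. The forecaster had the structures, the bonds that change, the method and what was asked, and no number. The forecaster reasoned that the acyl group on C9 would polarise the alkene and lower its acceptor orbital. It expected that orbital to be largest at C4, and it reasoned that electron flow from the diene should favour early bonding there. The forecaster concluded that C4-C8 should be shorter than C9-C2 at the saddle. The forecaster expected the ring on C4 to hinder approach, so the gap between the two should stay moderate.

On the barrier, the forecaster reasoned from a simple enone with the same diene. The aryl ring on C4 should add cost. Part of the conjugation between that ring, the alkene and the carbonyl group would have to be given up. The forecaster argued that the enol would donate into the carbonyl group, and that the chain should therefore be a weaker acceptor. These effects should raise the barrier. Dispersion attraction between the diene and the large flat ring system should pull it back somewhat.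

Now the calculation. Both energies and geometries were obtained with OrbMol v2, which is a neural network potential. The potential imitates ωB97M-V/def2-TZVPD. A small network taught on like steps at the potential's target DFT level corrected both geometries and energies. Barriers count from the isolated molecules, in gas-phase electronic energy.

I go to the lengths. The computed saddle point has C4-C8 of length 2.13 Å. The forecast of 2.18 Å for C4-C8 ended up 0.05 Å too long. I turn to the other new bond, which shows a C9-C2 distance of 2.28 Å in the transition structure. The forecast of 2.34 Å for C9-C2 came out 0.06 Å too long.

Next I want the electronic picture of that same structure. Charges and Wiberg bond orders are from GFN2-xTB. The new bonds carry a C4-C8 bond order of 0.35 in the transition state and a C9-C2 bond order of 0.27. The bonds drawn double in the reactants carry a C9-C4 bond order of 1.40, a C8-C1 bond order of 1.44 and a C7-C2 bond order of 1.48. The bond drawn single in the diene carries a C1-C7 bond order of 1.40. I check the charge on each partner. The substrate has taken up electron density at the saddle point, and the cyclopentadiene has given up electron density at the saddle point.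

I finish with the energies. The two sides differ by a -24.4 kcal/mol reaction energy, between the isolated, relaxed molecules of both sides. For the saddle point I have a barrier that comes to 14.2 kcal/mol. The blind forecast of 13.0 kcal/mol for the barrier turned out 1.2 kcal/mol too low. A single initial conformer lies behind the barrier. The carbonyl group on the alkene lies under the diene (endo), and the other approach is not told here.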